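`c1csc([C:9]#[N+:7][O-:4])c1.O=C/[CH:5]=[CH:3]/Cl`

Which atoms are actually in play? Five: C9, N7 and O4 of one molecule, C5 and C3 of the other, and the reacting atoms form a ring of exactly these five. Trust no summary of that; read the drawing: `c1csc([C:9]#[N+:7][O-:4])c1.O=C/[CH:5]=[CH:3]/Cl>>O=C[C@H:5]1[C:9](c2cccs2)=[N:7][O:4][C@@H:3]1Cl`.

On the left, `[O-:4][N+:7]#[C:9]c1cccs1` has C9 attached to a sulfur-containing ring and triply bonded to N7, which carries a formal positive charge, while O4 carries a formal negative one. Its partner `O=C/[CH:5]=[CH:3]/Cl` has the double bond C5-C3, with a carbonyl group on C5 and chlorine on C3. On the right, C5 and C3 are both ring atoms, and each still holds its group. Go round the new ring to check: C5, C9, N7, O4, C3, and back to C5. Two bonds form, C9-C5 and O4-C3. C5-C3 drops to a single bond, and C9-N7, triple on the left, is drawn double on the right. The step drawn here, read from left to right, is a 1,3-dipolar cycloaddition of a nitrile oxide to an alkene.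

The drawing stops at connectivity. It gives no distance, no height and no position for the transition state, and those are what need checking. The optimised transition state is s-trans: the non-reacting carbonyl group on C5 has its oxygen on the side of its bond to C5 away from the double bond C5-C3. The level is B3LYP-D3(BJ)/def2-SVP in the gas phase, the energies are given in electronic energy and a barrier is counted from the complex of the two partners, unless something else is named. By bond order is meant the Wiberg bond order in the IAO basis.

Take the pairs C9 and C5, O4 and C3. How far apart do they stand, and at what energy, in the stretch where the bonds change? At 23% of the stretch of the path in which the bonds change, the electronic energy at B3LYP-D3(BJ)/def2-SVP in the gas phase is 13.7 kcal/mol above the complex of the two partners, with C9-C5 at 2.34 Å (bond order 0.15), O4-C3 at 2.31 Å (0.16). Where does the transition state lie? The transition state lies at 38% of the stretch of the path in which the bonds change. How high is it? The calculation gives a barrier of 15.8 kcal/mol in electronic energy above the complex of the two partners at B3LYP-D3(BJ)/def2-SVP in the gas phase. Beside it stands a barrier of 17.6 kcal/mol in electronic energy above the complex of the two partners at ωB97M-V/def2-TZVP//B3LYP-D3(BJ)/def2-SVP in the gas phase. How far have the two forming bonds come there? At the transition state the two forming bonds stand, on average, at 30% of their change in bond order; under 40% counts as early and over 60% as late, so it is early; the per cent of the stretch measures something else, the place on the way. Along the path the bonds change in one stage.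

What do C9-C5 and O4-C3 measure at the close of that stretch? At 99% of the stretch of the path in which the bonds change, the electronic energy at B3LYP-D3(BJ)/def2-SVP in the gas phase is 24.4 kcal/mol below the complex of the two partners, with C9-C5 at 1.58 Å (bond order 0.93), O4-C3 at 1.50 Å (0.91). The path goes on beyond the point at 99% of that stretch: the energy there is still 7.2 kcal/mol above the minimum at the product end of the path. The step comes with a -31.6 kcal/mol reaction energy in electronic energy between the minima at the two ends of the path at B3LYP-D3(BJ)/def2-SVP in the gas phase. With the geometries unchanged, a better level, ωB97M-V/def2-TZVP, gives this step a reaction energy of -42.1 kcal/mol.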